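I start with the drawing and nothing else: `C[C:7](C)=[N+:8]=[N-:3].O=[N+]([O-])c1cccc(C[C:1]#[CH:9])c1>>C[C:7]1(C)[N:8]=[N:3][CH:9]=[C:1]1Cc1cccc([N+](=O)[O-])c1`. The forecaster thought that the diazo carbon C7 would be the attacking end. The step drawn here, read from left to right, is a 1,3-dipolar cycloaddition of a diazo compound to an alkyne. Partner A is `C[C:7](C)=[N+:8]=[N-:3]`, which bears N3, C7 and N8, and partner B is `[CH:9]#[C:1]Cc1cccc([N+](=O)[O-])c1`, which bears C1 and C9.

Let me fix the atoms before anything else. C7 carries two methyl groups. N8 is the nitrogen joined to C7, and N3 is the terminal nitrogen. C1 is the inner carbon of the triple bond and carries the methylene link to the ring with the nitro group. C9 is the terminal carbon and carries one hydrogen. C7-C1 forms. N3-C9 forms. That closes a ring of five atoms: C7, N8, N3, C9 and C1. C7-N8 drops to a single bond. In the product C1-C9 is a double bond. I am settled on the connections, and I can go on to the forecast.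

What height did the forecaster reach for? The forecaster judged that the methylene group would insulate the triple bond from the nitro group. It reasoned that the alkyne would be electronically plain, and it expected the barrier of a plain terminal alkyne.

What shape did it picture? The forecaster reasoned that C7 would drive the contact with C1. It expected C7-C1 to be the shorter contact at the transition state, and it expected N3-C9 to stay the longer one.

How far along the path? The forecaster reasoned that both forming bonds would still be long at the transition state. It reasoned that the ring closure would release energy. It concluded that the transition state would be early.

I write those down and leave them there. Now the calculation, and geometry comes before energy. What do I check at the start? The saddle point itself. The optimised structure has a single imaginary frequency of 446i cm-1. The path runs in one stage.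

I take the carbon-carbon contact now. The saddle point has a C7-C1 distance of 2.32 Å at the transition state. The forecast of 2.28 Å for C7-C1 came out 0.04 Å too short, which counts as a hit.

I take the carbon-nitrogen contact next. Here I read an N3-C9 distance of 2.27 Å. The forecast of 2.50 Å for N3-C9 came out 0.23 Å too long.

Lengths alone do not tell me how far the bonding has gone, so I need a second measure. The bond orders are of Wiberg's kind, in the IAO basis and the charges are IAO charges, at B3LYP-D3(BJ)/def2-SVP. The bond order of C7-C1 at the transition state, 0.27, and that of N3-C9, 0.27, are about the same. The bonds already present at the saddle point come in with C7-N8 with a bond order of 1.28 at the transition state, C1-C9 with a bond order of 2.56 and N8-N3 with a bond order of 2.27. Now I put the progress of each new bond on a scale. C7-C1 has made 28% of its change in bond order, and N3-C9 has made 24% of its change in bond order. On average the two forming bonds stand at 26% of their change in bond order. The calculation adds a synchronicity of 0.93 at the transition state. The blind forecast that the transition state would be early holds: this is an early transition state.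

Where does the charge go? Partner A has given up 0.13 e of charge at the transition state, and partner B has taken up 0.13 e of charge at the transition state.

Geometry and charge are done, and I turn to energy. Unless something else is named, an energy here is an electronic energy at PBE0-D3(BJ)/def2-TZVP on geometries from B3LYP-D3(BJ)/def2-SVP in the gas phase and a barrier is counted from the complex of the two partners. What does it cost to bend the two molecules into their saddle-point shapes? The electronic distortion energy of partner A at B3LYP-D3(BJ)/def2-SVP in the gas phase, 15.6 kcal/mol, is larger than that of partner B, 11.2 kcal/mol. On the other side of the ledger stands an electronic interaction energy of -17.3 kcal/mol between the two distorted partners at the transition state at B3LYP-D3(BJ)/def2-SVP in the gas phase.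

I look at the two ends of the path next. Between them the calculation places a reaction energy that comes to -56.2 kcal/mol in electronic energy between the minima at the two ends of the path at PBE0-D3(BJ)/def2-TZVP//B3LYP-D3(BJ)/def2-SVP in the gas phase.

One question remains, the height of the climb. One set of structures, the saddle point and the minima on both sides as optimised at B3LYP-D3(BJ)/def2-SVP, gives a barrier in electronic energy above the complex of the two partners in the gas phase of 18.4 kcal/mol at B3LYP-D3(BJ)/def2-SVP, 16.8 kcal/mol at B3LYP/6-31G(d), 19.2 kcal/mol at ωB97M-V/def2-TZVP, 21.2 kcal/mol at ωB97X-D/def2-TZVP and 16.8 kcal/mol at PBE0-D3(BJ)/def2-TZVP. The blind forecast of 14.0 kcal/mol for the barrier in electronic energy above the complex of the two partners at PBE0-D3(BJ)/def2-TZVP//B3LYP-D3(BJ)/def2-SVP in the gas phase came out 2.8 kcal/mol too low.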